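The bonds to be made and broken in `C/C(OC(C)C)=[C:6]1/[CH2:4][C:2](=O)[O:8]1>>CC(OC(C)C)=[C:6]=[O:8].O=[C:2]=[CH2:4]` all lie in one ring: nothing new is joined between separate atoms, and two ring bonds have to go. The reactant is a cyclic ester whose ring holds four atoms, C2, C4, C6 and O8 in that order, with O8 closing back onto C2. C2 is the ester carbonyl carbon and carries its outer oxygen. C4 is a ring methylene with two hydrogens and no other group. C6 has no hydrogen; it is the ring end of an outer carbon-carbon double bond. The outer carbon of that double bond bears a methyl group and an isopropoxy group, attached through the ether oxygen. On the way to the products the C4-C6 bond breaks and the C2-O8 bond breaks, and the ring comes apart into two molecules. In one of them, plain ketene, C4-C2 rises to a double bond. In the other, O8-C6 rises to a double bond, and C6 now bears two double bonds, one to O8 and one to the outer carbon.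

As drawn, this reaction is a [2+2] cycloreversion of a 4-alkylidene beta-lactone to two ketenes; a card (a summary in numbers, counted over reactions of one class) of that class is counted over 54 such reactions that we have computed ourselves; these reactions all start from a beta-lactone with no group at position 3 and an exocyclic double bond at position 4 whose outer carbon bears either one group or methyl and a second group, a 4-isopropylidene beta-lactone with one group at position 3, or a 4-methylene beta-lactone with methyl and a second group at position 3. A barrier counts from the minimum at the reactant end of the path; all energies are electronic, at ωB97M-V/def2-TZVP//B3LYP-D3(BJ)/def2-SVP in the gas phase. Half of the card's barriers lie under 49.7 kcal/mol, half over it; the middle eight tenths reach from 45.1 kcal/mol to 54.1 kcal/mol. How far the median of the others carries as an estimate, the members show: left out in turn and given it, they are missed by 2.6 kcal/mol on the mean; for 52% of them it lies within two kcal/mol. For this reaction the estimate, the median of the other members, is 49.6 kcal/mol. This reaction's own calculation finds a barrier of 51.9 kcal/mol. Of the card's barriers eight in ten fill a range, and this one lies inside it. 2.3 kcal/mol too low: so the estimate came out, a miss about as large as the card's mean error of 2.6 kcal/mol. At the saddle point, the card has C4-C6 between 1.61 Å and 1.77 Å in eight of ten reactions and estimates 1.65 Å; calculated: 1.58 Å; the card has C2-O8 between 2.32 Å and 2.46 Å in eight of ten reactions and estimates 2.41 Å; calculated: 2.43 Å.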